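`C/[CH:8]=[CH:4]/[CH:6]=[CH:5]/CO.[CH2:7]=[CH2:1]`

Student: If a paper quotes one barrier for this cycloaddition, how far does that number depend on the level at which it was obtained?

Tutor: Start with the bonds. Two new bonds are needed: C8-C7 forms and C5-C1 forms, joining the ends of the diene `C/[CH:8]=[CH:4]/[CH:6]=[CH:5]/CO` to the two carbons of ethene `[CH2:7]=[CH2:1]`. Inside the diene, C8-C4 drops to a single bond, C6-C5 drops to a single bond, and C4-C6 rises to a double bond. In ethene, C7-C1 drops to a single bond. The product `C[C@H:8]1[CH:4]=[CH:6][C@@H:5](CO)[CH2:1][CH2:7]1` is a cyclohexene that carries the methyl group on C8 and the hydroxymethyl group on C5. At the saddle point the reacting atoms form a ring of six atoms.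

The saddle point and the minima on both sides were optimised at B3LYP-D3(BJ)/def2-SVP; every other level is a single point on those geometries. Now we need a convention for the energies: barriers are counted from the separated molecules; unless something else is named they are given in electronic energy, in the gas phase, at B3LYP-D3(BJ)/def2-SVP. How high is the climb at the geometry's own level, and what is released? The optimised structures yield a barrier in electronic energy above the separated molecules at B3LYP-D3(BJ)/def2-SVP in the gas phase that comes to 16.8 kcal/mol. Across the whole step there is a -46.0 kcal/mol reaction energy in electronic energy between the separate, relaxed molecules of the two sides at B3LYP-D3(BJ)/def2-SVP in the gas phase.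

What do the other levels make of the same step? Take first the level that shares part of its name with the geometry's own. Here the calculation finds a barrier in electronic energy above the separated molecules at B3LYP/6-31G(d)//B3LYP-D3(BJ)/def2-SVP in the gas phase that comes to 25.2 kcal/mol. Set against the starting level, in electronic energy in the gas phase, the change from B3LYP-D3(BJ)/def2-SVP to B3LYP/6-31G(d)//B3LYP-D3(BJ)/def2-SVP raises the barrier, counted from the separated molecules, by 8.4 kcal/mol. Its companion number is a -37.7 kcal/mol reaction energy in electronic energy between the separate, relaxed molecules of the two sides at B3LYP/6-31G(d)//B3LYP-D3(BJ)/def2-SVP in the gas phase.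

Next come the two remaining levels, one basis set after the other. One of them returns a barrier in electronic energy above the separated molecules at M06-2X/6-311+G(d,p)//B3LYP-D3(BJ)/def2-SVP in the gas phase that comes to 20.0 kcal/mol, and in electronic energy in the gas phase, the change from B3LYP-D3(BJ)/def2-SVP to M06-2X/6-311+G(d,p)//B3LYP-D3(BJ)/def2-SVP raises the barrier, counted from the separated molecules, by 3.2 kcal/mol. With it goes a -46.7 kcal/mol reaction energy in electronic energy between the separate, relaxed molecules of the two sides at M06-2X/6-311+G(d,p)//B3LYP-D3(BJ)/def2-SVP in the gas phase. The other one has a barrier in electronic energy above the separated molecules at M06-2X/def2-TZVP//B3LYP-D3(BJ)/def2-SVP in the gas phase that comes to 21.6 kcal/mol, beside a -44.4 kcal/mol reaction energy in electronic energy between the separate, relaxed molecules of the two sides at M06-2X/def2-TZVP//B3LYP-D3(BJ)/def2-SVP in the gas phase. For this pair of levels, in electronic energy in the gas phase, the change from B3LYP-D3(BJ)/def2-SVP to M06-2X/def2-TZVP//B3LYP-D3(BJ)/def2-SVP raises the barrier, counted from the separated molecules, by 4.8 kcal/mol.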